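`CC[C:2](/[CH:4]=[CH:8]\C)=[O:3].C1[CH:5]=[CH:6]1`

We begin with a ring of six atoms, C2, C4, C8, C5, C6 and O3, and with the step that closes it: `CC[C:2](/[CH:4]=[CH:8]\C)=[O:3].C1[CH:5]=[CH:6]1>>CC[C:2]1=[CH:4][C@H:8](C)[C@H:5]2C[C@H:6]2[O:3]1`. The step drawn here, read from left to right, is a hetero-Diels-Alder reaction of a heterodiene with an alkene. On the left of the board, C2 carries the ethyl group and the carbonyl oxygen O3, and C8 carries a methyl group. In the second molecule, C5 and C6 share the double bond of a three-membered ring, and a methylene group bridges them. Two new bonds form, C8-C5 and O3-C6. C2-O3, C8-C4 and C5-C6 each drop to a single bond, and C4-C2 rises to a double bond. The saddle point is endo, with that methylene group pointing towards C4 and C2.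

Now let us ask what we mean when we say "the barrier" of this one saddle point. Which kind of energy do we quote, and from which zero do we count?

We need a convention: energies are given in electronic energy at ωB97M-V/def2-TZVP//B3LYP-D3(BJ)/def2-SVP in the gas phase and a barrier is counted from the separated molecules, unless something else is named. On that footing the calculation gives a 15.5 kcal/mol barrier in electronic energy above the separated molecules at ωB97M-V/def2-TZVP//B3LYP-D3(BJ)/def2-SVP in the gas phase. We walk along the kinds of energy from there. The first stop on our ladder is a 17.2 kcal/mol barrier in electronic energy with zero-point energy above the separated molecules at ωB97M-V/def2-TZVP//B3LYP-D3(BJ)/def2-SVP in the gas phase. The next stop is a 16.1 kcal/mol barrier in enthalpy above the separated molecules at ωB97M-V/def2-TZVP//B3LYP-D3(BJ)/def2-SVP in the gas phase. The third stop brings us to a 30.1 kcal/mol barrier in free energy (harmonic, 1 atm) above the separated molecules at ωB97M-V/def2-TZVP//B3LYP-D3(BJ)/def2-SVP in the gas phase. The low modes get their own treatment next, and we write down a 30.1 kcal/mol barrier in free energy (low modes after Grimme, 1 atm) above the separated molecules at ωB97M-V/def2-TZVP//B3LYP-D3(BJ)/def2-SVP in the gas phase.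

The standard state of a free energy for dissolved molecules is the reference concentration at which each species is counted, in place of a reference pressure. With that reference on the board, we have a 28.2 kcal/mol barrier in free energy (low modes after Grimme, 1 M) above the separated molecules at ωB97M-V/def2-TZVP//B3LYP-D3(BJ)/def2-SVP in the gas phase.

Now the zero. How far apart do the two possible starting points lie? Counted from the complex of the two partners the barrier in electronic energy at B3LYP-D3(BJ)/def2-SVP in the gas phase is 5.1 kcal/mol higher than counted from the separated molecules. One caution: in a basis of this size each partner borrows the other's basis functions once the two are close, which lowers the complex and the transition state by a few kcal/mol against the separated molecules (basis-set superposition). So we have two zeros on the board, and each barrier carries the name of its own. Let us return to the bare electronic energy and take the complex as our zero. The saddle point then stands at a 19.5 kcal/mol barrier in electronic energy above the complex of the two partners at ωB97M-V/def2-TZVP//B3LYP-D3(BJ)/def2-SVP in the gas phase.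

Where does the step lead? It leads to the bicyclic product `CCC1=C[C@H](C)[C@H]2C[C@H]2O1`. The step has a reaction energy of -47.8 kcal/mol in electronic energy between the minima at the two ends of the path at B3LYP-D3(BJ)/def2-SVP in the gas phase. The step shows a reaction energy of -49.3 kcal/mol in electronic energy between the minima at the two ends of the path at ωB97M-V/def2-TZVP//B3LYP-D3(BJ)/def2-SVP in the gas phase.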